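Let us take our time at the whiteboard, with the step as drawn: `[C@@H]1(C(C)(C)S[C@@H]2[C@@](C(N12)=O)(NC(=O)[CH:3][c:9]1cscc1)OC)C(=O)O.C([CH:6]=[CH2:7])(=O)OC>>CC1(C)[C@H](C(O)=O)N2C(=O)[C@@](OC)(NC([C@@H:3]([c:9]3cscc3)[CH2:7][CH:6]C(=O)OC)=O)[C@H]2S1`

The forecaster thought of C3 as a well-stabilised radical with its spin spread into the thiophene ring and, to a lesser degree, into the amide carbonyl. It pictured something like a benzylic radical with an added acceptor.

The change drawn is an attack of a carbon radical on an alkene that carries an acceptor group.

Reading the drawing, we see that C3-C7 forms and C7-C6 falls to a single bond. In the product the radical centre stands on C6, next to the ester group.

Now we go back to the forecaster's reasoning on the height of the barrier. The forecaster reasoned that addition would largely give up the stabilisation of C3. It concluded that the step should be only moderately exothermic, and it expected a barrier noticeably above that of a simple alkyl radical. The forecaster assumed that the carbonyl on C3 would make the radical less nucleophilic, so polar assistance from the alkene should be weak. It thought the electron-rich thienyl ring would offset this somewhat. Contacts between the two partners would have to be reorganised at the saddle point, the forecaster argued. Tightening two loosely held partners should cost some vibrational entropy on top of the electronic barrier. The forecaster inferred a single free-energy figure from all this.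

For the geometry, the forecaster reasoned that a stabilised radical and a less exothermic step should shift the transition state somewhat later. It guessed one value for the forming bond on that reasoning.

Now we turn to the calculation: energies are gas-phase free energy (298 K, 1 atm, low modes after Grimme), measured from the two partners' complex. The origin of the geometries and energies is a neural network potential named OrbMol v2.

For our step the computation returns a barrier of 14.4 kcal/mol. The blind forecast of 14.0 kcal/mol for the barrier proved 0.4 kcal/mol too low. A single conformer and arrangement of the partners was followed, and a lower one may exist.

The step comes with a reaction energy that comes to -5.2 kcal/mol between the two end minima.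

On to the geometry, where we set the pictures side by side. For the alkene bond of the methyl acrylate we have C7-C6 of length 1.32 Å at the reactant end of the path, a C7-C6 distance of 1.36 Å at the saddle and a C7-C6 distance of 1.48 Å at the path's end. The bond that joins the radical carbon to the thiophene ring gives a C3-C9 length of 1.40 Å at the path's start, a C3-C9 distance of 1.44 Å at the transition state and a C3-C9 distance of 1.51 Å at the product end of the path.

That leaves the new bond, which shows C3-C7 measuring 1.56 Å at the product end and a C3-C7 distance of 2.16 Å in the transition structure. The guess of 2.22 Å for C3-C7 proved 0.06 Å too long. The potential mimics ωB97M-V with def2-TZVPD.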